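Start with what you can read straight off the two drawings. Here is the azide, `Fc1cccc([N:1]=[N+:8]=[N-:5])c1`. N1 carries the aromatic ring with its fluorine, N8 stands in the middle of the nitrogen chain, and N5 stands at the free end with nothing attached. Here is its partner, `C/[CH:3]=[CH:4]\OC(F)(F)F`. C3 carries the methyl group, C4 carries the oxygen of the trifluoromethoxy group, and a double bond joins the two carbons.

What can these two molecules do to each other? The nitrogen chain has two ends, N1 and N5, and the double bond has two ends, C3 and C4. Join end to end and a five-membered ring closes, so two new bonds must form. There are two ways to pair the ends, and that is your fork.

One way is `Fc1cccc([N:1]=[N+:8]=[N-:5])c1.C/[CH:3]=[CH:4]\OC(F)(F)F>>C[C@@H:3]1[N:5]=[N:8][N:1](c2cccc(F)c2)[C@@H:4]1OC(F)(F)F`, where N1-C4 forms and N5-C3 forms. This is the path with the trifluoromethoxy-bearing carbon at the substituted nitrogen. The other way is `Fc1cccc([N:1]=[N+:8]=[N-:5])c1.C/[CH:3]=[CH:4]\OC(F)(F)F>>C[C@H:3]1[N:1](c2cccc(F)c2)[N:8]=[N:5][C@H:4]1OC(F)(F)F`, where N1-C3 forms and N5-C4 forms. This is the path with that carbon at the terminal nitrogen. In either ring, C3-C4 drops to a single bond and N1-N8 drops to a single bond. Now compare the two products as drawn. The ring nitrogen with the aromatic group sits next to the carbon with the trifluoromethoxy group in one product, and next to the carbon with the methyl group in the other.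

So what can you reason from the structures alone? A forecaster tried exactly that. The forecaster reasoned that the azide was polarized, but mistook N1 for the electron-poor end and N5 for the nucleophilic end, when in an azide the substituted nitrogen is the nucleophilic end and the terminal nitrogen the electrophilic one. It reasoned that the oxygen on C4 would donate its lone pair into the double bond. C3 should then be the electron-rich end and C4 the electron-poor one. Meaning to match the charges, the forecaster concluded that N5 should bond to C3 and N1 should bond to C4, although on its own mistaken picture of the azide this pairs like with like. The forecaster thought that the trifluoromethyl group on oxygen would weaken that donation. The forecaster expected that the path joining N1 to C4 would have the lower barrier.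

Unless something else is named, an energy here is an electronic energy at ωB97M-V/def2-TZVP on geometries from B3LYP-D3(BJ)/def2-SVP in the gas phase and a barrier is counted from the separated molecules. On the height of the two saddle points, the blind forecast that the trifluoromethoxy-bearing carbon at substituted nitrogen path would have the lower barrier does not hold: the barrier in electronic energy above the separated molecules at ωB97M-V/def2-TZVP//B3LYP-D3(BJ)/def2-SVP in the gas phase on the trifluoromethoxy-bearing carbon at substituted nitrogen path, 21.1 kcal/mol, and that on the trifluoromethoxy-bearing carbon at terminal nitrogen path, 22.0 kcal/mol, are about the same.

How wide is that gap? The barrier in electronic energy above the separated molecules at ωB97M-V/def2-TZVP//B3LYP-D3(BJ)/def2-SVP in the gas phase of the trifluoromethoxy-bearing carbon at terminal nitrogen path and that of the trifluoromethoxy-bearing carbon at substituted nitrogen path lie 0.9 kcal/mol apart, which counts as about the same. Can you name one path from these two numbers? The trifluoromethoxy-bearing carbon at substituted nitrogen path and the trifluoromethoxy-bearing carbon at terminal nitrogen path lie too close to name a winner.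

Now step inside the two transition states. At each one the reacting atoms form a ring of five atoms, and you need one convention to read them: the bond orders are of Wiberg's kind, in the IAO basis and the charges are IAO charges, at B3LYP-D3(BJ)/def2-SVP. Where on the path do the two saddle points stand? The transition state is early in both paths. Take the new bonds one at a time. N1-C4 has covered 30% of the way to its product bond order at the transition state of the trifluoromethoxy-bearing carbon at substituted nitrogen path, and N5-C3 has covered 40% of the way to its product bond order. Across the fork, N1-C3 has covered 33% of the way to its product bond order at the transition state of the trifluoromethoxy-bearing carbon at terminal nitrogen path, and N5-C4 has covered 38% of the way to its product bond order.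

And the nitrogen ends of the azide? The two paths are about the same in the charge on N1 and the charge on N5, all at the transition state. Turn, then, to the two carbons of the partner. On one side of the fork you find a charge of 0.06 e on C4 at the transition state of the trifluoromethoxy-bearing carbon at substituted nitrogen path and a charge of -0.14 e on C3. On the other side stand a charge of 0.03 e on C4 at the transition state of the trifluoromethoxy-bearing carbon at terminal nitrogen path and a charge of -0.10 e on C3.

What about the finished rings? The reaction energy in electronic energy between the separate, relaxed molecules of the two sides at ωB97M-V/def2-TZVP//B3LYP-D3(BJ)/def2-SVP in the gas phase on the trifluoromethoxy-bearing carbon at terminal nitrogen path, -29.4 kcal/mol, is higher than that on the trifluoromethoxy-bearing carbon at substituted nitrogen path, -33.3 kcal/mol.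

Go back once more to the two saddle points, this time with the functional that supplied their geometries: the barrier in electronic energy above the separated molecules at B3LYP-D3(BJ)/def2-SVP in the gas phase on the trifluoromethoxy-bearing carbon at terminal nitrogen path, 15.8 kcal/mol, is higher than that on the trifluoromethoxy-bearing carbon at substituted nitrogen path, 14.6 kcal/mol.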